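`CCOC(=O)c1ccc([C:9]2=[CH:4][C:6](=[O:3])[C:1](=[O:8])[O:2]2)cc1`

The reactant has a five-membered ring with one oxygen in it. C1 sits between O2 and C6 and carries O8 as a carbonyl oxygen. C6 carries O3 as another carbonyl oxygen. C4 bears one hydrogen and is double-bonded to C9, and C9, which is joined to O2, carries a benzene ring with an ethyl ester group in the para position. The reaction as drawn is `CCOC(=O)c1ccc([C:9]2=[CH:4][C:6](=[O:3])[C:1](=[O:8])[O:2]2)cc1>>CCOC(=O)c1ccc([C:9]([CH:4]=[C:6]=[O:3])=[O:2])cc1.[C-:1]#[O+:8]`. The step drawn here, read from left to right, is a loss of carbon monoxide from a furan-2,3-dione to an alpha-oxoketene.

Two bonds break, O2-C1 and C1-C6, and both sit on C1. O2-C9 rises to a double bond, C4-C9 drops to a single bond, C6-C4 rises to a double bond and C1-O8 rises to a triple bond. On the right of the drawing, C9 carries O2 as a carbonyl oxygen, C4, C6 and O3 form the ketene unit, and C1 and O8 stand apart as carbon monoxide.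

Which of the two bonds on C1 should give way first? The forecaster reasoned that C1-C6 would be weak as a link between two carbonyl carbons and that its cleavage would create the ketene unit at C6 directly. It reasoned that O2-C1 would resist stretching because lone pairs on O2 would give it partial double-bond character. From these two bonds one would expect C1-C6 to lengthen first and O2-C1 to follow, on a path in two stages. The forecaster pictured C1-C6 largely broken at the transition state, with O2-C1 only beginning to stretch. The forecaster assumed a roughly thermoneutral to mildly endothermic step, and it concluded that the transition state should sit near the middle of the path. The forecaster thought that moderate heating would be needed, and it guessed a barrier from that.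

Now to the calculation. Unless something else is named, an energy here is an electronic energy at B3LYP-D3(BJ)/def2-SVP in the gas phase, and a barrier is counted from the minimum at the reactant end of the path. By bond order is meant the Wiberg bond order in the IAO basis. Where do O2-C1 and C1-C6 stand near the reactant end? At 2% of the stretch of the path in which the bonds change the electronic energy at B3LYP-D3(BJ)/def2-SVP in the gas phase is 6.0 kcal/mol above the minimum at the reactant end of the path, with O2-C1 at 1.49 Å (bond order 0.86), C1-C6 at 1.62 Å (0.83).

Where does the transition state lie? The transition state lies at 49% of the stretch of the path in which the bonds change. The blind forecast that the transition state would be central does not hold: judged by how far the bond changes have come at the transition state, 67% on average (under 40% early, over 60% late), the transition state is late; the per cent of the stretch says where it lies on the way, which is another measure.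

How high is that climb? The calculation gives a barrier of 28.0 kcal/mol in electronic energy above the minimum at the reactant end of the path at ωB97M-V/def2-TZVP//B3LYP-D3(BJ)/def2-SVP in the gas phase. Beside it stands a barrier of 28.3 kcal/mol in electronic energy above the minimum at the reactant end of the path at B3LYP-D3(BJ)/def2-SVP in the gas phase. The blind forecast of 31.0 kcal/mol for the barrier in electronic energy above the minimum at the reactant end of the path at B3LYP-D3(BJ)/def2-SVP in the gas phase lies 2.7 kcal/mol over the calculated value.

Do O2-C1 and C1-C6 change together or one after the other? The blind forecast that C1-C6 would change before O2-C1 along the path does not hold: along the path O2-C1 changes before C1-C6. O2-C1 is further along than C1-C6 at the transition state. On the stretch itself, O2-C1 reaches half of its change at 26% of the stretch of the path in which the bonds change, and C1-C6 reaches half of its change at 43% of that stretch.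

How many stages does the path run in? The blind forecast that the path would run in two stages does not hold: the path runs in one stage.

And O2-C1 and C1-C6 at the transition state? At 49% of the stretch of the path in which the bonds change the electronic energy at B3LYP-D3(BJ)/def2-SVP in the gas phase is 28.3 kcal/mol above the minimum at the reactant end of the path, with O2-C1 at 2.08 Å (bond order 0.24), C1-C6 at 2.08 Å (0.36). The point at 49% of that stretch is not the path's end: its energy stands 9.3 kcal/mol above the minimum at the product end of the path. The step carries a 19.0 kcal/mol reaction energy in electronic energy between the minima at the two ends of the path at B3LYP-D3(BJ)/def2-SVP in the gas phase. At this level and between these minima, the step is more endothermic than the forecaster assumed.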